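Start with the drawn structure, `c1coc(/[CH:4]=[CH:6]/[CH2:3][O:5][CH:8]=[CH2:1])n1`. An oxazole ring hangs on C4, which is one end of the C6-C4 double bond. C6 carries the methylene C3, C3 is tied to the ether oxygen O5, and O5 carries a vinyl group made of C8 and the terminal methylene C1. The chain from C1 to C4 is an allyl vinyl ether with a heteroaryl group at its allyl end.

The product is `c1coc([C@@H:4]([CH2:1][CH:8]=[O:5])[CH:6]=[CH2:3])n1`. C1-C4 forms, and O5-C3 breaks. C8-O5 rises to a double bond and gives the aldehyde, while C3-C6 rises to a double bond and gives a new terminal vinyl group. C1-C8 drops to a single bond, and C6-C4 drops to a single bond. C4 ends up as a stereocentre bearing the oxazole, the vinyl group and the chain to the aldehyde. At the saddle point the reacting atoms form a ring of six atoms, in a boat shape. The saddle point and the minima on both sides were optimised at B3LYP-D3(BJ)/def2-SVP in the gas phase; every other level is a single point on those structures.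

How high is the barrier for this step, and what does each of the other levels make of it? One convention comes before the energies: unless something else is named, an energy here is an electronic energy at B3LYP-D3(BJ)/def2-SVP in the gas phase, and a barrier is counted from the reactant at its lowest located minimum. The geometry's own level yields a 32.1 kcal/mol barrier in electronic energy above the reactant at its lowest located minimum at B3LYP-D3(BJ)/def2-SVP in the gas phase. Next in line stands a 36.2 kcal/mol barrier in electronic energy above the reactant at its lowest located minimum at PBE0-D3(BJ)/def2-SVP//B3LYP-D3(BJ)/def2-SVP in the gas phase. A further single point has a 40.8 kcal/mol barrier in electronic energy above the reactant at its lowest located minimum at M06-2X/def2-TZVP//B3LYP-D3(BJ)/def2-SVP in the gas phase. The remaining level returns a 37.4 kcal/mol barrier in electronic energy above the reactant at its lowest located minimum at ωB97X-D/6-311+G(d,p)//B3LYP-D3(BJ)/def2-SVP in the gas phase.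

What does the step give back in energy? For the geometry's own level the computed value is a -11.0 kcal/mol reaction energy in electronic energy between the separate, relaxed molecules of the two sides at B3LYP-D3(BJ)/def2-SVP in the gas phase. Then comes a -12.3 kcal/mol reaction energy in electronic energy between the separate, relaxed molecules of the two sides at PBE0-D3(BJ)/def2-SVP//B3LYP-D3(BJ)/def2-SVP in the gas phase. After it there is a -10.4 kcal/mol reaction energy in electronic energy between the separate, relaxed molecules of the two sides at M06-2X/def2-TZVP//B3LYP-D3(BJ)/def2-SVP in the gas phase. The series closes with a -14.9 kcal/mol reaction energy in electronic energy between the separate, relaxed molecules of the two sides at ωB97X-D/6-311+G(d,p)//B3LYP-D3(BJ)/def2-SVP in the gas phase.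

How do the barriers stand against the geometry's own level? Going from B3LYP-D3(BJ)/def2-SVP to PBE0-D3(BJ)/def2-SVP//B3LYP-D3(BJ)/def2-SVP, in electronic energy in the gas phase, raises the barrier, counted from the reactant at its lowest located minimum, by 4.1 kcal/mol. Going from B3LYP-D3(BJ)/def2-SVP to M06-2X/def2-TZVP//B3LYP-D3(BJ)/def2-SVP, in electronic energy in the gas phase, raises the barrier, counted from the reactant at its lowest located minimum, by 8.8 kcal/mol. Going from B3LYP-D3(BJ)/def2-SVP to ωB97X-D/6-311+G(d,p)//B3LYP-D3(BJ)/def2-SVP, in electronic energy in the gas phase, raises the barrier, counted from the reactant at its lowest located minimum, by 5.3 kcal/mol.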